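Let us start with what the drawing gives us. One partner is `CC/[CH:2]=[N+:3](\C)[CH2-:8]`. C2 carries an ethyl group and one hydrogen, and it is double-bonded to N3. N3 carries a methyl group and is positive as drawn. Beside it sits C8, a methylene end with the formal negative charge. The other partner is `C/[CH:4]=[CH:6]/C`, where C4 and C6 each carry one methyl group, and those two methyl groups are trans across the double bond as drawn.

Now we put the two partners together and write out the change. Path 1 reads `CC/[CH:2]=[N+:3](\C)[CH2-:8].C/[CH:4]=[CH:6]/C>>CC[C@@H:2]1[N:3](C)[CH2:8][C@@H:6](C)[C@@H:4]1C`, and path 2 reads `CC/[CH:2]=[N+:3](\C)[CH2-:8].C/[CH:4]=[CH:6]/C>>CC[C@@H:2]1[N:3](C)[CH2:8][C@H:6](C)[C@H:4]1C`. We draw the same two new bonds on both paths: C2-C4 forms and C8-C6 forms. C2-N3 drops to a single bond, and so does C4-C6. The drawn product ring has five atoms: C2, N3, C8, C6 and C4.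

What separates the paths, then, is a stereochemical name and not a bond. We write the products side by side: `CC[C@H:2]1[C@@H:4](C)[C@H:6](C)[CH2:8][N:3]1C` for path 1 and `CC[C@H:2]1[C@H:4](C)[C@@H:6](C)[CH2:8][N:3]1C` for path 2. Going through the labelled drawings atom by atom, we see that C2 has the same sense in both, while C4 and C6 are both reversed.

What might that difference do to the barrier? The forecaster reasoned that path 1 would put the ethyl group on C2 and the methyl group on C4 on the same face of the ring. It reasoned that path 2 would put these two groups on opposite faces. The forecaster argued that the two groups would repel each other across the partly formed C2-C4 bond on path 1. It reasoned that the methyl group on C6 would be farther from the ethyl group and would matter less on path 2. The forecaster expected that path 2 would have the lower barrier.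

What follows is electronic energy at ωB97M-V/def2-TZVP on geometries from B3LYP-D3(BJ)/def2-SVP in the gas phase, with each barrier counted from the separated molecules, wherever nothing else is named. The blind forecast that path 2 would have the lower barrier does not hold: the barrier in electronic energy above the separated molecules at ωB97M-V/def2-TZVP//B3LYP-D3(BJ)/def2-SVP in the gas phase on path 2, -0.3 kcal/mol, and that on path 1, -0.3 kcal/mol, are about the same.

Let us walk up to the two saddle points and see what the bonds are doing there. By bond order is meant the Wiberg bond order in the IAO basis, by charge the IAO charge, at B3LYP-D3(BJ)/def2-SVP. We begin with path 1 and ask how the two new bonds share the work. At the transition state of path 1, C8-C6 and C2-C4 are about equally far along. Path 2 gets the same question, and at the transition state of path 2, C8-C6 and C2-C4 are about equally far along. Where on the road do these two saddle points stand? The transition state is early in both paths.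

With both structures on the board, we can ask for the gap between the two barriers. The barrier in electronic energy above the separated molecules at ωB97M-V/def2-TZVP//B3LYP-D3(BJ)/def2-SVP in the gas phase of path 1 and that of path 2 lie 0.0 kcal/mol apart, which counts as about the same. Path 2 and path 1 lie too close to name a winner.

Next we set the two saddle points against each other, atom by atom and bond by bond. The two paths are about the same in the mean share of their change in bond order that the two forming bonds have made, the charge on C2, the charge on C8, the charge on C4, the charge on C6 and the synchronicity, all at the transition state.

That leaves the two finished rings at the far end of the paths, where the drawings differ at C4 and C6. Path 1 comes to a reaction energy on path 1 of -75.0 kcal/mol in electronic energy between the separate, relaxed molecules of the two sides at ωB97M-V/def2-TZVP//B3LYP-D3(BJ)/def2-SVP in the gas phase. Path 2 comes to a reaction energy on path 2 of -76.9 kcal/mol in electronic energy between the separate, relaxed molecules of the two sides at ωB97M-V/def2-TZVP//B3LYP-D3(BJ)/def2-SVP in the gas phase. In the calculation, the reaction energy in electronic energy between the separate, relaxed molecules of the two sides at ωB97M-V/def2-TZVP//B3LYP-D3(BJ)/def2-SVP in the gas phase on path 2, -76.9 kcal/mol, is lower than that on path 1, -75.0 kcal/mol.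

We finish with the barriers once more. Path 1 has a barrier on path 1 of -2.9 kcal/mol in electronic energy above the separated molecules at B3LYP-D3(BJ)/def2-SVP in the gas phase. Path 2 has a barrier on path 2 of -3.0 kcal/mol in electronic energy above the separated molecules at B3LYP-D3(BJ)/def2-SVP in the gas phase. Side by side, the barrier in electronic energy above the separated molecules at B3LYP-D3(BJ)/def2-SVP in the gas phase on path 2, -3.0 kcal/mol, and that on path 1, -2.9 kcal/mol, are about the same.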